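`C[Si](C)(C)[N:1]=[N+:7]=[N-:2].C[C:9]#[C:6]c1ccco1`

In the alkyne `C[C:9]#[C:6]c1ccco1`, C6 carries a furan ring and C9 a methyl group, and this alkyne is the same in all four members of the series. Its partner is an azide in which N1 bears the group that varies, N7 is the central nitrogen and N2 is the terminal one. For the trimethylsilyl member the reaction is drawn as `C[Si](C)(C)[N:1]=[N+:7]=[N-:2].C[C:9]#[C:6]c1ccco1>>C[Si](C)(C)[n:1]1[n:7][n:2][c:9](C)[c:6]1-c1ccco1`. Two bonds form, N1-C6 and N2-C9, in the same step, and at the transition state the reacting atoms form a ring of five atoms. In each product the group on N1 stands next to C6 and its furan ring, while the methyl group on C9 stands next to N2.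

What changes from member to member sits directly on N1, one of the two atoms that take up a new bond. The four azides are `C[Si](C)(C)[N:1]=[N+:7]=[N-:2]`, `[N-:2]=[N+:7]=[N:1]c1ccc(F)cc1`, `N#CC[N:1]=[N+:7]=[N-:2]` and `CS(=O)(=O)[N:1]=[N+:7]=[N-:2]`. They fall into two groups by the atom bonded to N1. In the 4-fluorophenyl member it is a ring carbon, and fluorine sits on the ring carbon para to N1. In the cyanomethyl member it is a methylene carbon that carries the cyano group. In the trimethylsilyl and methylsulfonyl members the atom on N1 is a heteroatom: silicon with three methyl groups in the one, sulfur with two oxygens and a methyl group in the other. The groups on C6 and C9 stay the same throughout.

How high is the barrier in each member, and which other quantity changes along with it? What follows is electronic energy at ωB97M-V/def2-TZVP on geometries from B3LYP-D3(BJ)/def2-SVP in the gas phase, with each barrier counted from the separated molecules, wherever nothing else is named. In the calculation, in rising order of the barrier in electronic energy above the separated molecules at ωB97M-V/def2-TZVP//B3LYP-D3(BJ)/def2-SVP in the gas phase: the cyanomethyl member, 18.4 kcal/mol; the 4-fluorophenyl member, 19.8 kcal/mol, and the methylsulfonyl member, 20.4 kcal/mol, about the same; the trimethylsilyl member, 21.5 kcal/mol.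

The transition state itself comes next. By bond order is meant the Wiberg bond order in the IAO basis, by charge the IAO charge, at B3LYP-D3(BJ)/def2-SVP. In this calculation, the transition state is early in all four members. How far apart are the reacting atoms at that point? As for the computed distances to C6, in rising order of the length of N1-C6 at the transition state: the trimethylsilyl member, 2.21 Å; the cyanomethyl member, 2.27 Å; the 4-fluorophenyl member, 2.32 Å, and the methylsulfonyl member, 2.32 Å, about the same. Does this distance go along with the barrier? Among the four members, in three of the five pairs that differ in both, the lower barrier in electronic energy above the separated molecules at ωB97M-V/def2-TZVP//B3LYP-D3(BJ)/def2-SVP in the gas phase goes with the longer N1-C6 distance at the transition state, in the other two with the shorter: the two do not go one way together.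

The other new bond, N2-C9, comes next. In the members with carbon on N1, the calculation has N2-C9 at 2.07 Å at the transition state of the 4-fluorophenyl member and N2-C9 at 2.13 Å at the transition state of the cyanomethyl member. In the members with a heteroatom on N1, it has N2-C9 at 2.10 Å at the transition state of the trimethylsilyl member and N2-C9 at 2.06 Å at the transition state of the methylsulfonyl member. On the progress of the two bonds, at the transition state of the trimethylsilyl member, N2-C9 and N1-C6 are about equally far along, and N2-C9 and N1-C6 are about equally far along at the transition state of the cyanomethyl member.

Now the charge on N1, the atom that bears the varied group. With carbon on N1, the optimised structures hold -0.19 e on N1 at the transition state of the 4-fluorophenyl member and -0.21 e on N1 at the transition state of the cyanomethyl member. With a heteroatom there, they hold -0.43 e on N1 at the transition state of the trimethylsilyl member and -0.48 e on N1 at the transition state of the methylsulfonyl member. Does this charge go along with the barrier? Among the four members, in three of the four pairs that differ in both, the lower barrier in electronic energy above the separated molecules at ωB97M-V/def2-TZVP//B3LYP-D3(BJ)/def2-SVP in the gas phase goes with the less negative charge on N1 at the transition state, in the other one with the more negative; in one further pair the barrier differs though that charge does not.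

Now the reaction energies. For the step to each product, the calculation finds, in rising order of the reaction energy in electronic energy between the separate, relaxed molecules of the two sides at ωB97M-V/def2-TZVP//B3LYP-D3(BJ)/def2-SVP in the gas phase: the cyanomethyl member, -73.9 kcal/mol; the 4-fluorophenyl member, -70.2 kcal/mol; the trimethylsilyl member, -66.2 kcal/mol; the methylsulfonyl member, -63.0 kcal/mol. Does the reaction energy go along with the barrier? Among the four members, in four of the five pairs that differ in both, the lower barrier in electronic energy above the separated molecules at ωB97M-V/def2-TZVP//B3LYP-D3(BJ)/def2-SVP in the gas phase goes with the lower reaction energy between the separate, relaxed molecules of the two sides, in the other one with the higher.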